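Look at the step as drawn: `C[N@+:8](c1ccco1)([CH2:4][C:5]#[CH:6])[O-:3]>>C[N:8](c1ccco1)[O:3][CH:6]=[C:5]=[CH2:4]`. You have to make C6-O3, and you have to break C4-N8. On the left, N8 carries a formal positive charge and O3 a formal negative one; on the right, both charges are gone. The three-carbon chain changes too: C5-C4 rises to a double bond, and C6-C5, drawn triple on the left, is drawn double on the right. The methyl group and the five-membered ring with its oxygen stay on N8, and O3 stays bonded to N8. As drawn, from left to right, this step is a [2,3] shift of propargylamine N-oxides to O-allenyl hydroxylamines.

So what do you want to know? How high is the barrier at this one saddle point, and does that height depend on what you count? Let us fix the terms: the level is ωB97M-V/def2-TZVP//B3LYP-D3(BJ)/def2-SVP in the gas phase and the energies are given in electronic energy, unless something else is named; a barrier is counted from the reactant at its lowest located minimum. Start from the bare electronic energy, where the calculation gives a 21.1 kcal/mol barrier in electronic energy above the reactant at its lowest located minimum at ωB97M-V/def2-TZVP//B3LYP-D3(BJ)/def2-SVP in the gas phase.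

Zero-point energy is the vibrational energy that a molecule keeps even in its lowest state. What happens once you include it? You arrive at a 19.4 kcal/mol barrier in electronic energy with zero-point energy above the reactant at its lowest located minimum at ωB97M-V/def2-TZVP//B3LYP-D3(BJ)/def2-SVP in the gas phase. Go on to enthalpy, and you read a 19.4 kcal/mol barrier in enthalpy above the reactant at its lowest located minimum at ωB97M-V/def2-TZVP//B3LYP-D3(BJ)/def2-SVP in the gas phase. What about free energy? The step shows a 19.3 kcal/mol barrier in free energy (harmonic, 1 atm) above the reactant at its lowest located minimum at ωB97M-V/def2-TZVP//B3LYP-D3(BJ)/def2-SVP in the gas phase. Change the treatment of the low modes and you have a 19.4 kcal/mol barrier in free energy (low modes after Grimme, 1 atm) above the reactant at its lowest located minimum at ωB97M-V/def2-TZVP//B3LYP-D3(BJ)/def2-SVP in the gas phase. Switch the standard state and you find a 19.3 kcal/mol barrier in free energy (harmonic, 1 M) above the reactant at its lowest located minimum at ωB97M-V/def2-TZVP//B3LYP-D3(BJ)/def2-SVP in the gas phase and a 19.4 kcal/mol barrier in free energy (low modes after Grimme, 1 M) above the reactant at its lowest located minimum at ωB97M-V/def2-TZVP//B3LYP-D3(BJ)/def2-SVP in the gas phase.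

Now keep the geometries and change the method. What does each level give? The barrier in electronic energy above the reactant at its lowest located minimum in the gas phase, always with the saddle point and the minima on both sides as optimised at B3LYP-D3(BJ)/def2-SVP, comes to 10.8 kcal/mol at B3LYP-D3(BJ)/def2-SVP, 12.1 kcal/mol at B3LYP-D3(BJ)/6-31G(d), 22.0 kcal/mol at M06-2X/6-311+G(d,p), 21.3 kcal/mol at M06-2X/6-31G(d) and 21.1 kcal/mol at ωB97M-V/def2-TZVP. How does each one compare with the level of the geometry itself? Take them one at a time. To begin with, set against B3LYP-D3(BJ)/def2-SVP, B3LYP-D3(BJ)/6-31G(d)//B3LYP-D3(BJ)/def2-SVP raises the barrier, counted from the reactant at its lowest located minimum, by 1.3 kcal/mol, both in electronic energy in the gas phase. Next, set against B3LYP-D3(BJ)/def2-SVP, M06-2X/6-31G(d)//B3LYP-D3(BJ)/def2-SVP raises the barrier, counted from the reactant at its lowest located minimum, by 10.5 kcal/mol, both in electronic energy in the gas phase. And finally, set against B3LYP-D3(BJ)/def2-SVP, M06-2X/6-311+G(d,p)//B3LYP-D3(BJ)/def2-SVP raises the barrier, counted from the reactant at its lowest located minimum, by 11.2 kcal/mol, both in electronic energy in the gas phase.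

What does a solvent model do to the barrier? The first solvent comes in two models: going from the gas phase to a conductor-like polarizable continuum model of acetonitrile at B3LYP-D3(BJ)/def2-SVP, in electronic energy, raises the barrier, counted from the reactant at its lowest located minimum, by 2.7 kcal/mol, and going from the gas phase to the SMD (solvation model based on density) continuum model of acetonitrile at B3LYP-D3(BJ)/def2-SVP, in electronic energy, raises the barrier, counted from the reactant at its lowest located minimum, by 1.8 kcal/mol. The second solvent also comes in two models: going from the gas phase to a conductor-like polarizable continuum model of toluene at B3LYP-D3(BJ)/def2-SVP, in electronic energy, raises the barrier, counted from the reactant at its lowest located minimum, by 1.6 kcal/mol, and going from the gas phase to the SMD (solvation model based on density) continuum model of toluene at B3LYP-D3(BJ)/def2-SVP, in electronic energy, moves the barrier, counted from the reactant at its lowest located minimum, by 0.9 kcal/mol, which counts as about the same.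

Where does the step lead? The step shows a -27.1 kcal/mol reaction energy in electronic energy between the minima at the two ends of the path at B3LYP-D3(BJ)/def2-SVP in the gas phase. The step carries a -18.6 kcal/mol reaction energy in electronic energy between the minima at the two ends of the path at ωB97M-V/def2-TZVP//B3LYP-D3(BJ)/def2-SVP in the gas phase.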